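What exactly changes, atom by atom, when this alkyne meets this sulfenic acid?

Let us start with the groups at the reacting atoms in the drawing, `CC(C)(c1ccc(Cl)cc1)[C:5]#[CH:6].C[S:8][OH:7]>>CC(C)(c1ccc(Cl)cc1)[C:5](=[CH2:6])[S@:8](C)=[O:7]`. As drawn, from left to right, this step is a syn addition of a sulfenic acid to an alkyne over five centres, giving the vinyl sulfoxide.

Two molecules stand on the left. The first, `[CH:6]#[C:5]C(C)(C)c1ccc(Cl)cc1`, is a terminal alkyne: C5 and C6 share a triple bond, C6 carries one hydrogen, and C5 carries a carbon that holds two methyl groups and a benzene ring with a chlorine para to that carbon. The second, `C[S:8][OH:7]`, is the sulfenic acid: S8 carries a methyl group and is bonded to O7, and O7 carries H7.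

One molecule stands on the right, the vinyl sulfoxide `[CH2:6]=[C:5]([S@:8](C)=[O:7])C(C)(C)c1ccc(Cl)cc1`. Two bonds are new on this side, C6-H7 and C5-S8, and one is gone, O7-H7. H7 passes from O7 to C6, where it joins the hydrogen already there and makes C6 a methylene end. C5-C6 is drawn triple on the left and double on the right. C5 now has three neighbours: C6, S8 and the carbon with the two methyl groups. S8 now has C5, its methyl group and O7, and the link to O7, drawn single in the acid, is drawn double here. O7 has no hydrogen left. The product is drawn with a defined configuration at S8.

A reaction energy is the difference between the separate, relaxed molecules of the two sides; electronic energies in the gas phase are used throughout; the geometries come from B3LYP-D3(BJ)/def2-SVP and stay the same at both levels. From B3LYP/def2-SVP to B3LYP-D3(BJ)/def2-SVP this step's reaction energy goes from -16.4 kcal/mol to -27.5 kcal/mol; that is a shift of -11.1 kcal/mol. Within the class, over 289 counted steps, the median shift is -7.2 kcal/mol, with eight of ten between -9.7 kcal/mol and -5.6 kcal/mol; among those counted, this step lies under that span. As to a further step of the class, take 7.2 kcal/mol off its reaction energy at B3LYP/def2-SVP to estimate the one at B3LYP-D3(BJ)/def2-SVP, give or take 2.5 kcal/mol, that span's farthest reach from its median; it is the shift's spread that the margin measures: how near either level comes to the true value is another matter. Worked on this step, -16.4 kcal/mol less 7.2 kcal/mol makes -23.6 kcal/mol, against -27.5 kcal/mol at B3LYP-D3(BJ)/def2-SVP, 3.9 kcal/mol away, outside the margin.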